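A: On seeing the structures, the forecaster thought of an intramolecular conjugate addition. Here is the reactant, `[H]/[N:5]=[N:3]\C(C)(C)[C:2](C=O)=[CH2:1]`, and here is what it turns into, `[H]/[N:5]=[N+:3]1\C(C)(C)/[C:2](=C\[O-])[CH2:1]1`.

B: Read the drawing to me before anything else.

A: N3 is one nitrogen of the diazene unit and carries the quaternary carbon with its two methyl groups. That carbon is bonded to C2, and C2 bears both the formyl group and the methylene end C1. The new bond is C1-N3, which forms. In the drawn product the ring has four members, N3 has a formal positive charge and the oxygen a formal negative one.

B: And what did the forecaster make of that?

A: The forecaster reasoned that the lone pair on a diazene nitrogen should be a weak nucleophile. It reasoned that the short tether would give a poor approach to the methylene end. The forecaster judged the medium to be the heaviest point, because separating charge with nothing around the molecule should cost a great deal.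

B: Anything on the helpful side?

A: The forecaster thought the two methyl groups would keep the chain folded, and it thought the formyl group would take up the developing negative charge. It expected neither to outweigh the cost of the charge separation and of the small ring.

B: Where did that lead?

A: The forecaster concluded that the product should lie well above the reactant. From there it expected a high barrier, and it expected a saddle point close to the product in character. The new bond should by then be substantially made.

B: Then geometry before energies. How close are the two atoms at the top?

A: The optimised saddle point has a C1-N3 distance of 1.79 Å at the transition state, and the ring once closed has a C1-N3 distance of 1.50 Å at the product end of the path. On that separation, the blind forecast of 1.85 Å for C1-N3 at the transition state came out 0.06 Å too long, which counts as a hit.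

B: A distance alone says little about bonding. What about bond orders?

A: A convention to start with: bond orders are Wiberg bond orders in the IAO basis and charges are IAO charges, at B3LYP-D3(BJ)/def2-SVP. The calculation finds a bond order of 0.61 for C1-N3 at the transition state, and C1-N3 has covered 66% of the way to its product bond order.

B: And the neighbouring bonds?

A: Beside it stand a bond order of 1.23 for C2-C1 and a bond order of 1.80 for N3-N5.

B: Do the charges on the two reacting atoms move?

A: The minimum has N3 with a charge of -0.10 e at the reactant end of the path and C1 with a charge of -0.24 e. The top of the path has N3 with a charge of 0.03 e at the transition state and C1 with a charge of -0.12 e.

B: How many stages does the path have, and where on it does the saddle point sit?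

A: As to the stages, the path runs in one stage. The blind forecast that the transition state would be late holds: the saddle point is late.

B: Now the energies. How are they counted?

A: For everything that comes now, barriers are counted from the minimum at the reactant end of the path; unless something else is named they are given in electronic energy, in the gas phase, at ωB97M-V/def2-TZVP//B3LYP-D3(BJ)/def2-SVP. The far end of the path comes with a reaction energy in electronic energy between the minima at the two ends of the path at ωB97M-V/def2-TZVP//B3LYP-D3(BJ)/def2-SVP in the gas phase that comes to 42.9 kcal/mol.

B: And how high is the climb? Give me the other functionals too.

A: The level of the geometry itself yields a barrier of 40.6 kcal/mol in electronic energy above the minimum at the reactant end of the path at B3LYP-D3(BJ)/def2-SVP in the gas phase. A second functional returns a barrier of 46.2 kcal/mol in electronic energy above the minimum at the reactant end of the path at M06-2X/def2-TZVP//B3LYP-D3(BJ)/def2-SVP in the gas phase. The reference value is a barrier of 46.7 kcal/mol in electronic energy above the minimum at the reactant end of the path at ωB97M-V/def2-TZVP//B3LYP-D3(BJ)/def2-SVP in the gas phase.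

B: And set against the forecast?

A: For this height, the blind forecast of 35.0 kcal/mol for the barrier in electronic energy above the minimum at the reactant end of the path at ωB97M-V/def2-TZVP//B3LYP-D3(BJ)/def2-SVP in the gas phase came out 11.7 kcal/mol too low.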